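Two bonds have to be made in the reaction `C/[N:1]=[N+:9](\C)[N-:6]C(=O)C(F)(F)F.CS[C:4]#[C:7]C>>CS[C:4]1=[C:7](C)[N:6](C(=O)C(F)(F)F)[N:9](C)[N:1]1C`, N1-C4 and N6-C7, and no bond has to break outright. One reactant, `C/[N:1]=[N+:9](\C)[N-:6]C(=O)C(F)(F)F`, is an open chain of three nitrogens. N1 carries a methyl group and is drawn with a double bond to N9. N9 carries another methyl group and the formal positive charge, and N6 carries the formal negative charge and the trifluoroacetyl group. The two ends of this chain, N1 and N6, take up the new bonds, and N9 in the middle takes up none. The other reactant, `CS[C:4]#[C:7]C`, is an alkyne: C4 bears the methylthio group, C7 bears a methyl group, and a triple bond joins the two carbons. The labels give the pairing across the arrow: N1 goes to C4, the carbon with sulfur, and N6 goes to C7, the carbon with the methyl group. The product `CS[C:4]1=[C:7](C)[N:6](C(=O)C(F)(F)F)[N:9](C)[N:1]1C` has a five-membered ring, running C4, C7, N6, N9, N1 and back to C4. C4-C7 is drawn double there, having been triple in the alkyne. N1-N9 drops to a single bond, and the formal charges on N9 and N6 are gone from the drawing. N9-N6 is drawn single on both sides of the arrow. Both new bonds belong to the same step, and at the saddle point the reacting atoms form a ring of five atoms. How high is the barrier to that saddle point?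

Energies are electronic, at B3LYP-D3(BJ)/def2-SVP; the barrier is counted from the complex of the two partners; each number in a solvent rests on single points at the gas-phase geometries and is set against the gas phase; 0.5 kcal/mol or less counts as about the same. The calculation arrives at a barrier of 17.9 kcal/mol in the gas phase for this step. The saddle point in question is the one that joins N1 to C4 and N6 to C7. The conductor-like model raises the barrier by 1.9 kcal/mol in acetonitrile and raises it by 1.0 kcal/mol in toluene. SMD raises the barrier by 2.0 kcal/mol in acetonitrile and raises it by 0.7 kcal/mol in toluene. Which of the two continuum models is used, the conductor-like one or SMD, moves the barrier by no more than 0.5 kcal/mol for either solvent. The trifluoroacetyl group stays on N6 from reactant to product. By charge is meant the IAO charge. The labelled atoms are the three chain nitrogens N1, N9 and N6 and the two alkyne carbons C4 and C7; at them N1-C4 and N6-C7 form, N1-N9 drops to a single bond, C4-C7 goes from triple to double as drawn, and N9-N6 is drawn single on both sides. At the transition state the labelled atoms bear 0.30 e less charge, signs aside, than at the reactant end of the path. Take 100 steps computed alike whose labelled atoms bear over 0.10 e less charge, signs aside, at the transition state: acetonitrile in the conductor-like model lowers the barrier in 31 of them, leaves it about the same in 35 and raises it in 34; this step is among the 34 with the higher barrier; in SMD acetonitrile raises this step's barrier.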